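The forecaster thought at once of the charge pair in the substrate of this reaction: `CC(O[C@:2](Oc1ccccc1)([O-:3])[NH2+:11][C@H](N[C@H]1C=C(C(O)=O)O[C@@H]([C@@H]([C@H](O)CO)O)[C@@H]1NC(C)=O)N)(C)C.[nH:10]1[c:8](=[O:9])cccc1>>O[C@H](CO)[C@H]([C@H]1[C@@H]([C@@H](N[C@@H]([NH:11][C@@:2]([OH:3])(OC(C)(C)C)Oc2ccccc2)N)C=C(C(=O)O)O1)NC(=O)C)O.[n:10]1[c:8](cccc1)[OH:9]`. The step is a proton relay via 2-pyridone which converts a zwitterionic tetrahedral adduct into the neutral one.

The substrate has a tetrahedral carbon, C2, bonded to O3, to N11, to a phenoxy oxygen and to a tert-butoxy oxygen. O3 bears the formal negative charge and N11 the formal positive charge, and N11 carries two hydrogens, one of them H11. The pyridone is a six-membered ring in which H10 is bonded to the ring nitrogen N10 and O9 is the carbonyl oxygen on C8. As drawn, N11-H11 and N10-H10 break, while O3-H10 and H11-O9 form. In the products, N11 and O3 carry no formal charge, O3 bears the former H10 and O9 bears the former H11.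

The forecaster judged that the alkoxide on C2 would be a very strong base and the adjacent ammonium a strong acid. It reasoned that neutralising this pair should release a great deal of energy. That release should outweigh the price of disturbing the pyridone. The forecaster pictured one concerted relay in which O9 takes H11 and N10 gives H10. It judged that the cycle through N11, C2 and O3 would suit the spacing of nitrogen and oxygen in the pyridone. The main costs should be compressing the two contacts between the partners and beginning to disrupt the pyridone. The forecaster thought the reactant well might be shallow. It expected a barrier set by those costs alone.

On the geometry, the forecaster expected the two proton shifts to be unequal. It thought the bare alkoxide would be the strongest driving force. It reasoned that O3 should pull H10 off N10 first, and that the altered pyridone should then pull H11 from N11. The forecaster expected N10-H10 to be strongly stretched at the saddle point. N11-H11 should be less stretched, though its contact with O9 should lengthen it somewhat.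

Behind coordinates and energies stands OrbMol v2, which is a neural network potential. Barriers start from the minimum at the start of the path, in gas-phase electronic energy, unless said otherwise; in that minimum the molecules form a single complex.

The first question is the height of the barrier. The calculation assigns the step a 6.4 kcal/mol barrier. The blind forecast of 3.0 kcal/mol for the barrier turned out 3.4 kcal/mol too low. For the overall step, the computation yields a reaction energy of -4.5 kcal/mol from one end of the path to the other, the products staying together as one complex. The path was traced from a single starting conformer.

The next question is how far each bond has changed at the saddle point. The bond orders are of Wiberg's kind, from GFN2-xTB. The two bonds that form show a bond order of 0.45 for O3-H10 at the transition state and a bond order of 0.33 for H11-O9. The two bonds that break show a bond order of 0.54 for N11-H11 and a bond order of 0.42 for N10-H10. The heavy atoms take part too, with a bond order of 1.15 for C2-O3, a bond order of 0.82 for N11-C2 and a bond order of 1.34 for O9-C8.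

Distances complete the picture. Among the lengths of the two bonds that form, H11-O9 at the saddle, 1.31 Å, is longer than O3-H10, 1.19 Å. Those same two bonds come out as O3-H10 at 0.99 Å at the path's end and H11-O9 at 0.98 Å in the path's last minimum.

Next come the bonds that break. The bond from the charged nitrogen to H11 shows N11-H11 measuring 1.04 Å at the path's start and N11-H11 at 1.20 Å in the transition structure. The guess of 1.13 Å for N11-H11 lay 0.07 Å too short. The bond from the ring nitrogen to H10 shows N10-H10 at 1.04 Å in the path's first minimum and N10-H10 at 1.29 Å at the transition state. The forecast of 1.28 Å for N10-H10 ended up 0.01 Å too short. The potential was built to copy ωB97M-V/def2-TZVPD. A correction fitted to DFT on related steps lowered the energy of the saddle point by three tenths of a kcal/mol.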